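Start with the groups in `CCC[C:4]#[N+:9][CH-:3]/[CH:7]=[N:2]/C>>CCC[c:4]1[n:9][cH:3][cH:7][n:2]1C`: a propyl group sits on C4, a methyl group sits on N2, and C3 and C7 carry one hydrogen each. As drawn, from left to right, this step is a ring closure of a C-imidoyl nitrile ylide to an imidazole. On the left stands an open chain, `CCC[C:4]#[N+:9][CH-:3]/[CH:7]=[N:2]/C`. C4 is triple-bonded to N9, which bears the formal positive charge; N9 is joined to C3, which bears the formal negative charge; C3 is joined to C7, and C7 is double-bonded to N2. On the right stands `CCC[c:4]1[n:9][cH:3][cH:7][n:2]1C`, an imidazole with no formal charge on any atom, its ring made of C4, N9, C3, C7 and N2. The new bond is C4-N2, which joins the propyl-bearing carbon to the methyl-bearing nitrogen. No bond between labelled atoms is gone. Written with alternating bonds, the ring has double bonds at C4-N9 and C3-C7 and a single bond at C7-N2.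

The geometries come from B3LYP-D3(BJ)/def2-SVP and stay the same at both levels; each reaction energy is taken between the reactant and the product, each at its lowest located minimum; the comparison is of electronic energies in the gas phase. From B3LYP-D3(BJ)/def2-SVP to B3LYP-D3(BJ)/def2-TZVP this step's reaction energy goes from -56.8 kcal/mol to -54.7 kcal/mol: a shift of +2.1 kcal/mol. For this class (77 counted steps), the same change of level shifts the reaction energy by +2.9 kcal/mol in the median, by +2.5 kcal/mol to +3.7 kcal/mol in eight of ten; this step, one of those counted, lies under that span. On a further step of the class, add 2.9 kcal/mol to the value at B3LYP-D3(BJ)/def2-SVP, and the result estimates that step's reaction energy at B3LYP-D3(BJ)/def2-TZVP; 0.8 kcal/mol is the margin, as far as that span reaches from the median; it is the shift's spread that the margin measures: how near either level comes to the true value is another matter. This step by the rule: -56.8 kcal/mol plus 2.9 kcal/mol comes to -53.9 kcal/mol, against -54.7 kcal/mol at B3LYP-D3(BJ)/def2-TZVP; the two values lie 0.8 kcal/mol apart, inside the margin; without the median shift the two values lie 2.1 kcal/mol apart; since the margin is the span's longer side, a step beyond the end nearer the median can still lie inside it. On the same geometries the more reliable ωB97M-V/def2-TZVP gives this step a reaction energy of -65.1 kcal/mol.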